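`C[C@H:5]1[CH:9]=[CH:6][CH2:7][N:1]=[N:3]1`

Of the two carbons bound to nitrogen, C5 carries a methyl group and is a stereocentre as drawn, and C7 is an unsubstituted methylene group: `C[C@H:5]1[CH:9]=[CH:6][CH2:7][N:1]=[N:3]1>>C/[CH:5]=[CH:9]/[CH:6]=[CH2:7].[N:1]#[N:3]`.

The step drawn here, read from left to right, is a retro-Diels-Alder loss of dinitrogen from a 3,6-dihydropyridazine to a diene.

On the left stands one molecule, a six-membered ring with one nitrogen-nitrogen double bond and one carbon-carbon double bond. On the right stand two molecules: `[CH2:7]=[CH:6]/[CH:9]=[CH:5]/C`, an open-chain diene with the methyl group at one end and a methylene group at the other, and `[N:1]#[N:3]`, dinitrogen. C5-N3 and C7-N1 break, which opens the ring at both carbon-nitrogen links and frees N1 and N3 as one molecule. N1-N3 rises to a triple bond. C5-C9 and C6-C7 each rise to a double bond, and C9-C6 drops to a single bond. Each new multiple bond joins atoms already bonded in the reactant. The new C5-C9 double bond is drawn trans, with the methyl group on C5 opposite C6, and the stereocentre at C5 is gone.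

The class is one in which one molecule becomes two; a single level serves throughout, B3LYP-D3(BJ)/def2-SVP in the gas phase, for geometries and harmonic frequencies too; the two reaction energies told here are taken between the separate, relaxed molecules of the two sides, as the product side's energy less the reactant side's; 298.15 K, every species an ideal gas at 1 atm. The electronic reaction energy of this step, -33.0 kcal/mol, becomes -48.1 kcal/mol in free energy: the correction amounts to -15.1 kcal/mol. -12.7 kcal/mol is the entropy term by itself: splitting one molecule into two trades vibration for translation and rotation; beside the entropy term stands -2.4 kcal/mol of zero-point energy and thermal enthalpy. Leaving the class aside and counting all 8,144 computed steps in which one molecule becomes two, none larger than 24 non-hydrogen atoms, the middle one of the corrections is -15.1 kcal/mol; four in five stay between -17.1 kcal/mol and -13.3 kcal/mol; for a step whose class is not counted, that gives: electronic reaction energy less 15.1 kcal/mol, margin 2.0 kcal/mol. That margin comes from the steps counted, most of which lose a small molecule, and does not hold for every class: many steps that split a molecule take off about 18 kcal/mol. For the 345 steps counted in this class alone the correction has a median of -14.8 kcal/mol and spans -15.4 kcal/mol to -14.1 kcal/mol in four cases of five; this step's own correction lies inside that range. The finer rule puts the reaction energy in free energy of a further step of the class at its electronic reaction energy less 14.8 kcal/mol, margin 0.7 kcal/mol (how far that range reaches from its median); both margins are on the correction between the two kinds of energy, neither on the level's own error. On this step the rule by the count of molecules gives -48.1 kcal/mol, which is the computed value to the tenth. With the class known, -33.0 kcal/mol less 14.8 kcal/mol comes to -47.8 kcal/mol, which leaves 0.3 kcal/mol to the computed -48.1 kcal/mol, inside the class's margin of 0.7 kcal/mol; on this step the rule by the count of molecules is the closer of the two.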